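Here is the step as drawn: `CO[C@@H]1O[C@H](CO)[C@H](O)[C@H](OC(=O)CC(=O)Oc2ccc(F)cc2)[C@H]1[OH:9].CC(C)[C:2](=O)[n+:7]1ccc(N2CCCC2)cc1.CC(C)C(=O)[O-:4]>>CO[C@@H]1O[C@H](CO)[C@H](O)[C@H](OC(=O)CC(=O)Oc2ccc(F)cc2)[C@H]1[O:9][C:2](=O)C(C)C.CC(C)C(=O)[OH:4].c1c[n:7]ccc1N1CCCC1`. The substrate is a six-membered ring with one ring oxygen. That ring carries a methoxy group, a hydroxymethyl group, a free hydroxyl and a malonate ester ending in a fluorophenyl group. A second free hydroxyl, O9-H9, stands on the ring carbon next to the one bearing the methoxy group. In the isobutyryl pyrrolidinopyridinium, the carbonyl carbon C2 is bonded to the positively charged ring nitrogen N7, and a pyrrolidine ring sits on the pyridine carbon opposite N7. The isobutyrate carries the negative charge on O4. On the right of the arrow, O9 is bonded to C2 in a new ester, the former H9 sits on O4, and the pyridine has N7 free. So O9-C2 and H9-O4 form, while C2-N7 and O9-H9 break.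

As drawn, the step is an acyl transfer from an acyl pyridinium ion to an alcohol, with a carboxylate taking the proton.

The forecaster was given the structures, the changing bonds, the method and the questions, and no number. The forecaster reasoned that the reactants would lie as a tightly bound ion pair. It argued that this contact should raise the barrier, because charge would have to reorganise as the carboxylate gave up some of its contact with the ring. The forecaster reasoned that in the gas phase the carboxylate should be a very strong base. It also expected the hydroxyl oxygen to become alkoxide-like near C2. The pyridinium was thought to be a highly electrophilic acyl donor and a good leaving group. The forecaster judged that the pyrrolidine ring would strengthen the carbon-nitrogen bond somewhat. It concluded that these effects should come down to one estimate for the barrier. At the transition state, the forecaster pictured C2-N7 as clearly stretched but unbroken. It expected the proton to be in flight toward O4, since O9 should need to be strongly nucleophilic to bond to C2. The forecaster concluded that O9-H9 would be stretched beyond a normal hydroxyl bond.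

Behind the geometries and energies stands OrbMol v2, a neural network potential. The potential was built to copy ωB97M-V/def2-TZVPD. A small network trained on like steps at the potential's target DFT level corrected each electronic energy. For the energies, gas-phase electronic energy is meant, measured from the path's first minimum; in that minimum the molecules lie together as a single complex.

The computation gives an 8.6 kcal/mol barrier. The blind guess of 11.5 kcal/mol for the barrier lay 2.9 kcal/mol too high. The step comes with an energy of reaction of -13.0 kcal/mol between the two end minima, with the products together as one complex. A single arrangement and conformer of the partners was followed, and a lower one is not ruled out.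

Now the geometry, bond by bond. Bond orders are Wiberg's, computed with GFN2-xTB.

For the new ester link, the optimised structure has O9-C2 of length 2.00 Å at the saddle and O9-C2 with a bond order of 0.30. The finished ester has O9-C2 of length 1.37 Å in the path's last minimum.

On the carboxylate side, the computed structure shows H9-O4 at 1.11 Å at the transition state and H9-O4 with a bond order of 0.56. The acid on the right of the arrow has H9-O4 measuring 0.97 Å at the product end of the path.

At the leaving group, the reactants show C2-N7 at 1.46 Å at the reactant end. Next comes C2-N7 at 1.52 Å at the transition state. The guess of 1.72 Å for C2-N7 came out 0.20 Å too long. Beside that length stands C2-N7 with a bond order of 0.84.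

The hydroxyl comes next, with O9-H9 with a bond order of 0.27. Its length appears as O9-H9 at 1.01 Å at the path's reactant end, and then as O9-H9 at 1.34 Å at the saddle. The forecast of 1.22 Å for O9-H9 came out 0.12 Å too short. Zero-point energy is left out of the electronic energies, while a hydrogen moves in this step. The path ends with the pyridine off the carbon, and a shallow adduct in between cannot be ruled out at the reference level.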